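A name settles nothing for me; I go atom by atom. Begin with `O=[CH:11][c:6]1cnc[nH:1]1>>O=[c:11]1[cH:6]cnc[nH:1]1`. Four bonds change in it, and each can be checked on the labels. C11-H11 breaks and C6-H11 forms: the hydrogen H11 leaves the formyl carbon and ends on the ring carbon bonded to it. C6-N1 breaks and C11-N1 forms: the nitrogen lets go of the ring carbon and takes hold of the formyl carbon. Two bonds form, two break. Now `[H]/N=[C:4]1/C[CH:5]=[C:12](O)[C:9]1=O>>[H]/N=[C:4]1/C[CH:5]1[C:12](O)=[C:9]=O`. Here C4-C5 forms and C9-C4 breaks; beside them C9-C12 rises to a double bond and C12-C5 drops to a single bond. One bond forms, one breaks, two change their order, and every atom on these four bonds is a carbon.

Next, what the molecules are. `O=[CH:11][c:6]1cnc[nH:1]1` is a ring of five atoms, three carbons and two nitrogens, an imidazole. N1 carries a hydrogen; the other nitrogen carries none. C6, bonded to N1, bears the aldehyde group, whose carbon C11 holds a double-bonded oxygen and H11. The two remaining ring carbons each hold one hydrogen. I count the bonds to hydrogen: one on C11, one on N1, two on ring carbons, four by my count. The product `O=[c:11]1[cH:6]cnc[nH:1]1` is a ring of six atoms. C11 now stands inside the ring, bonded to C6 and to N1, and keeps its oxygen: the aldehyde has turned into a ring amide, a carbonyl carbon bonded to a nitrogen that still carries its hydrogen. C6 holds the former H11 where it held the formyl group. The atoms are those of the start; none has been added and none has left.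

`[H]/N=[C:4]1/C[CH:5]=[C:12](O)[C:9]1=O` is also a ring of five atoms, but all five are carbons. C4 bears an imine group, a double-bonded nitrogen with one hydrogen. A methylene group links C4 to C5. C5 holds one hydrogen and is double-bonded to C12, C12 bears a hydroxy group, and C9, the ketone carbon, completes the ring, bonded to C12 and to C4. Bonds to hydrogen: one on the imine nitrogen, two on the methylene carbon, one on C5, one on the hydroxy oxygen, five by my count. In `[H]/N=[C:4]1/C[CH:5]1[C:12](O)=[C:9]=O` the ring has three atoms: C4, the methylene carbon and C5. The imine stays on C4. C9, cut loose from C4, is the middle atom of a ketene, double-bonded both to its oxygen and to C12, and C12, hydroxy group in place, hangs on C5 by a single bond.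

Where are the two alike? Each starts from a five-membered ring that carries a carbonyl group and a nitrogen-hydrogen bond, and each keeps all its atoms. In each the reacting atoms form a ring of four at the saddle point. Where do they part? The ring of the first reaction takes in one atom and goes from five to six; the ring of the second reaction gives up two and goes from five to three. The first reaction turns an aldehyde into a ring amide, the second a ketone into a ketene. The ring of the first reaction holds two nitrogens, the ring of the second none. The differences are many, and I keep all of them in view. Checked against the bonds that change in each drawing, in the first reaction a hydrogen is among the atoms whose bonds form or break, in the second reaction none is; both start from one molecule and end as one.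

The level is ωB97M-V/def2-TZVP on geometries from B3LYP-D3(BJ)/def2-SVP in the gas phase throughout; each barrier is counted from the minimum at the reactant end of the path. A frequency calculation at B3LYP-D3(BJ)/def2-SVP gives the zero-point and thermal terms; the temperature is 298.15 K. The first reaction's barrier in kcal/mol: electronic energy 90.3; with zero-point energy 85.3; enthalpy 85.8; free energy (harmonic, 1 atm) 84.4; free energy (low modes after Grimme, 1 M) 84.6. For the second reaction, in kcal/mol: 90.7 in electronic energy, 87.3 with zero-point energy, 87.7 as an enthalpy, 86.9 as a free energy (harmonic, 1 atm), 87.0 as a free energy (low modes after Grimme, 1 M). From 1 atm to 1 M neither free-energy barrier moves: in each reaction one species becomes one saddle point. Apart from the standard state, the last step moves the first reaction's barrier by +0.2 and the second's by +0.1 kcal/mol: the low modes' treatment after Grimme.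

Taking the formyl hydrogen shift and the ring contraction in turn, zero-point energy shifts the first reaction's barrier by -5.0 and the second reaction's by -3.4 kcal/mol; 1.6 kcal/mol lies between the two steps, and the lower one is the first reaction's. Counting bonds to hydrogen off the drawings gives four in the aldehyde and five in the hydroxy ketone, and the first reaction has four modes above 2,500 cm-1 in the reactant and three at the saddle point; the second has five and five; in both the first count equals the number of bonds to hydrogen atoms; in the first reaction one bond to hydrogen breaks, C11-H11, and one such mode is missing at the saddle point; in the second reaction none breaks and none is missing. Sorted by the calculation into stretches of bonds to hydrogen and everything beside them, the first reaction's zero-point step has -4.7 from the modes above 2,500 cm-1 and -0.3 kcal/mol from all other modes together, the second's +0.2 and -3.6 kcal/mol: the part of the modes above 2,500 cm-1 is the lower in the first reaction, by 4.9 kcal/mol. For the aldehyde rearrangement set beside the ring contraction, in this pair, as in 79 of 100 of its kind, the lower zero-point step is that of the reaction with a hydrogen among the atoms whose bonds form or break. The modes above 2,500 cm-1 are the stretches of the bonds to hydrogen; in the first reaction the hydrogen whose bond breaks has no such stretch at the saddle point, and that stretch's zero-point energy comes off the barrier. The formyl hydrogen goes from one carbon to another, and the first reaction's zero-point step, -5.0 kcal/mol, lies between the first and the last tenth of the 830 reactions from one molecule, where a hydrogen goes from carbon to carbon: median -3.7, first and last tenth -5.2 and -2.7 kcal/mol. In the ring contraction the four changing bonds run through carbon atoms alone, and among the 2,894 reactions from one molecule with no hydrogen among the atoms whose bonds form or break, whose changing bonds close a ring of four, the zero-point step has a median of -1.9 and its first and last tenth at -3.3 and -0.8 kcal/mol: the second reaction's, -3.4 kcal/mol, lies below the first. With aldehyde and hydroxy ketone set side by side, in electronic energy the two barriers lie within 1.0 kcal/mol of each other; in free energy (low modes after Grimme, 1 M) the second reaction's is the higher by 2.4 kcal/mol.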